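The question is which bonds are made and lost in this step, what stands at the reacting atoms, and what the calculation gives for its two sides.

In the reactant `C/[C:5](=[N:6]\CC#N)[O:8][c:4]1ccccc1`, an imidate, a phenyl ring is attached through its carbon C4 to O8, a methyl group sits on C5, and a cyanomethyl group sits on N6. The ring carries no further substituent, and the cyano group lies one methylene carbon away from N6. The product `C[C:5]([N:6](CC#N)[c:4]1ccccc1)=[O:8]` is a tertiary amide, again one molecule, built from the same atoms. The step drawn here, read from left to right, is a Chapman rearrangement.

In the reactant, O8 and C5 stand between C4 and N6. The new bond joins the two ends of that four-atom chain: C4-N6 forms, linking the ring carbon to the nitrogen. The bond that is gone is C4-O8, which breaks, leaving O8 without the ring. The two drawn bonds at C5 exchange their orders. O8-C5 rises to a double bond, the carbonyl group of the amide. C5-N6 drops to a single bond, and N6 ends up as the amide nitrogen, carrying the phenyl ring, the cyanomethyl group and the acyl carbon C5.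

The level is B3LYP-D3(BJ)/def2-SVP in the gas phase, for geometries and harmonic frequencies too; the class is one in which one molecule becomes another; the two reaction energies told here are taken between the reactant and the product, each at its lowest located minimum, as the product side's energy less the reactant side's; free energies are for ideal gases at 298.15 K, each species at 1 atm. The electronic reaction energy of this step, -21.5 kcal/mol, becomes -20.2 kcal/mol in free energy: the correction amounts to +1.3 kcal/mol. The entropy term alone comes to +0.8 kcal/mol: as many molecules leave as entered, and what changes is mostly vibration; beside the entropy term stands +0.5 kcal/mol of zero-point energy and thermal enthalpy. Taking every class together, over 14,077 computed steps in which one molecule becomes another, none larger than 26 non-hydrogen atoms, around a median of 0.0 kcal/mol, four in five of the corrections lie from -1.7 kcal/mol to +2.8 kcal/mol; without a class to go by, the estimate is the electronic reaction energy itself, give or take 2.8 kcal/mol. Within the class, over 151 counted steps, the correction has its median at +1.0 kcal/mol; +0.4 kcal/mol to +1.9 kcal/mol holds four of five; this step lies inside that range. For a further step of the class: add 1.0 kcal/mol to its electronic reaction energy to obtain the one in free energy; margin 0.9 kcal/mol, that range's farthest reach from its median; a margin here is on the correction alone, not on the reaction energy's own accuracy. Here the rule by the count of molecules leaves -21.5 kcal/mol as it stands, and the calculation gives -20.2 kcal/mol: a gap of 1.3 kcal/mol, inside that rule's margin of 2.8 kcal/mol. The class's rule yields -21.5 kcal/mol plus 1.0 kcal/mol, that is -20.5 kcal/mol, and leaves 0.3 kcal/mol to the computed -20.2 kcal/mol: inside the class's margin of 0.9 kcal/mol; the nearer estimate is the class's.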